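I start with what is drawn. `C[CH2:1][OH:8].CC(C)[C:4](C1CC1)=[O:7]>>C[CH:1]=[O:8].CC(C)[C@H:4](C1CC1)[OH:7]` On the left, C1 of the alcohol carries a methyl group, the oxygen O8 and the hydrogen H1, and O8 carries H8. In the other partner, C4 is double-bonded to O7 and carries an isopropyl group and a cyclopropyl group. That cyclopropyl group is a three-membered ring. On the right, C1 is the carbon of a new carbonyl group, and C4 carries the former H1 and a hydroxyl group made of O7 and the former H8.

The step drawn here, read from left to right, is an uncatalysed transfer of two hydrogens from an alcohol to a carbonyl group.

I write down the changes one at a time. H1-C1 breaks. H1-C4 forms. O8-H8 breaks. H8-O7 forms. That makes two bonds forming and two breaking. C1-O8 rises to a double bond. C4-O7 drops to a single bond.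

Now my questions. How high is the saddle point of this step? From which starting point do I count it? What happens to the number on the same geometries at other levels? Where does the step end?

I need a convention before any energy: unless the sentence names something else, read every energy as electronic energy at ωB97M-V/def2-TZVP on geometries from B3LYP-D3(BJ)/def2-SVP in the gas phase and every barrier as measured from the separated molecules.

The calculation finds a 30.4 kcal/mol barrier at ωB97M-V/def2-TZVP//B3LYP-D3(BJ)/def2-SVP in the gas phase, in electronic energy, above the separated molecules.

Next comes the starting point. The two partners also form a complex, and I treat that complex as a zero of its own. The same saddle point has a 36.8 kcal/mol barrier at ωB97M-V/def2-TZVP//B3LYP-D3(BJ)/def2-SVP in the gas phase, in electronic energy, above the complex of the two partners.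

I now compare the two zeros at the level of the geometries. Counted from the complex of the two partners the barrier in electronic energy at B3LYP-D3(BJ)/def2-SVP in the gas phase is 10.6 kcal/mol higher than counted from the separated molecules. The depth of the complex is no sharp number here: in a double-zeta basis close partners borrow each other's basis functions, and that lowers both the complex and the transition state by a few kcal/mol against the separated molecules.

I turn to the level of theory and keep the geometries. On the geometries optimised at B3LYP-D3(BJ)/def2-SVP, the saddle point's and those of the minima on both sides, the barrier in electronic energy above the separated molecules in the gas phase comes to 21.9 kcal/mol at B3LYP-D3(BJ)/def2-SVP, 29.3 kcal/mol at M06-2X/6-311+G(d,p), 23.9 kcal/mol at PBE0-D3(BJ)/def2-TZVP, 29.0 kcal/mol at ωB97X-D/6-311+G(d,p) and 30.4 kcal/mol at ωB97M-V/def2-TZVP.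

I take each shift against the geometry's own level in turn. Going from B3LYP-D3(BJ)/def2-SVP to M06-2X/6-311+G(d,p)//B3LYP-D3(BJ)/def2-SVP, in electronic energy in the gas phase, raises the barrier, counted from the separated molecules, by 7.4 kcal/mol. Now the second comparison: going from B3LYP-D3(BJ)/def2-SVP to PBE0-D3(BJ)/def2-TZVP//B3LYP-D3(BJ)/def2-SVP, in electronic energy in the gas phase, raises the barrier, counted from the separated molecules, by 2.0 kcal/mol. The third comparison is this one: going from B3LYP-D3(BJ)/def2-SVP to ωB97X-D/6-311+G(d,p)//B3LYP-D3(BJ)/def2-SVP, in electronic energy in the gas phase, raises the barrier, counted from the separated molecules, by 7.1 kcal/mol.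

One question remains, and it concerns the end of the step. The path has a 7.6 kcal/mol reaction energy at B3LYP-D3(BJ)/def2-SVP in the gas phase, in electronic energy, between the minima at the two ends of the path. The step shows a 6.6 kcal/mol reaction energy at ωB97M-V/def2-TZVP//B3LYP-D3(BJ)/def2-SVP in the gas phase, in electronic energy, between the minima at the two ends of the path.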